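`CCC(=O)C(C)(C)[c:7]1[n:1][s:2][c:5](=O)[o:3]1`

C7 carries a quaternary carbon bearing two methyl groups and a propanoyl group, and within the ring it is bonded to N1 and O3. C5 is a carbonyl carbon bonded to S2 and O3, and N1 links C7 to S2. These five atoms make a five-membered ring. The reaction as drawn is `CCC(=O)C(C)(C)[c:7]1[n:1][s:2][c:5](=O)[o:3]1>>CCC(=O)C(C)(C)[C:7]#[N+:1][S-:2].O=[C:5]=[O:3]`. The step drawn here, read from left to right, is a loss of carbon dioxide from a 1,3,4-oxathiazol-2-one to a nitrile sulfide. The bonds C7-O3 and S2-C5 break; C7, N1 and S2 stay joined in the nitrile sulfide, and C5 and O3 leave in carbon dioxide.

What should the step cost, and where should its transition state lie? The forecaster reasoned that the ring would cost real energy to break and that the nitrile sulfide would stand high in energy. Those two costs should set the barrier, and the forecaster guessed a figure for it. The forecaster judged that the products would lie uphill and that the bonds would have to be largely broken before the fragments gained from becoming linear. The transition state should therefore lie late on the path.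

Which bond should go first? The forecaster argued that S2-C5 would be long and weak and that sulfur would hold the developing negative charge well. C7-O3 was thought to be a short bond on a carbon already in a delocalized system. The forecaster expected S2-C5 to stretch first and C7-O3 to break later, as the fragments separated. The forecaster pictured two stages through one transition state: sulfur-carbon cleavage, then release of the carbon-oxygen bond.

Now the path itself, from the reactant end. What follows is electronic energy at B3LYP-D3(BJ)/def2-SVP in the gas phase wherever nothing else is named, with each barrier counted from the minimum at the reactant end of the path. The bond orders are of Wiberg's kind, in the IAO basis. Take the bonds C7-O3 and S2-C5: at 2% of the stretch of the path in which the bonds change the electronic energy at B3LYP-D3(BJ)/def2-SVP in the gas phase is 5.3 kcal/mol above the minimum at the reactant end of the path, with C7-O3 at 1.45 Å (bond order 0.95), S2-C5 at 1.84 Å (0.98).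

Where does the transition state lie? The transition state lies at 47% of the stretch of the path in which the bonds change. The blind forecast that the transition state would be late holds: the two breaking bonds have made 62% of their change in bond order at the transition state, on average: by that measure (under 40% early, over 60% late) it is late; where it lies on the way, in per cent of the stretch, is another measure.

How high is that transition state? The calculation gives a barrier of 38.6 kcal/mol in electronic energy above the minimum at the reactant end of the path at ωB97M-V/def2-TZVP//B3LYP-D3(BJ)/def2-SVP in the gas phase. The path itself has a barrier of 31.9 kcal/mol in electronic energy above the minimum at the reactant end of the path at B3LYP-D3(BJ)/def2-SVP in the gas phase. The blind forecast of 31.0 kcal/mol for the barrier in electronic energy above the minimum at the reactant end of the path at B3LYP-D3(BJ)/def2-SVP in the gas phase lies 0.9 kcal/mol under the calculated value and counts as a hit.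

Do the two bonds change together or one after the other? The blind forecast that S2-C5 would change before C7-O3 along the path does not hold: along the path S2-C5 lags behind C7-O3. C7-O3 is half changed at 30% of the stretch of the path in which the bonds change, and S2-C5 is half changed at 49% of that stretch. The shape of the path: the blind forecast that the path would run in two stages does not hold: along the path the bonds change in one stage.

Take C7-O3 and S2-C5 once more: at 96% of the stretch of the path in which the bonds change the electronic energy at B3LYP-D3(BJ)/def2-SVP in the gas phase is 18.8 kcal/mol above the minimum at the reactant end of the path, with C7-O3 at 2.51 Å (bond order 0.02), S2-C5 at 2.67 Å (0.12). The point at 96% of that stretch is not the path's end: its energy stands 9.6 kcal/mol above the minimum at the product end of the path. The step has a reaction energy in electronic energy between the minima at the two ends of the path at B3LYP-D3(BJ)/def2-SVP in the gas phase that comes to 9.2 kcal/mol.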